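At the top of the barrier, how much of the new ring already exists?

The step as drawn is `CC[N-:8]/[N+:7](C)=[N:5]/C.FC[C:4]#[CH:3]>>CC[N:8]1[N:7](C)[N:5](C)[C:4](CF)=[CH:3]1`. As drawn, from left to right, this step is a 1,3-dipolar cycloaddition of an azimine to an alkyne. Partner A is `CC[N-:8]/[N+:7](C)=[N:5]/C`, which bears N5, N7 and N8, and partner B is `[CH:3]#[C:4]CF`, which bears C3 and C4.

What has to change? Two bonds must form, N5-C4 and N8-C3, and with them N8, N7, N5, C4 and C3 make up the five-membered ring of the product. N5-N7 is drawn double in partner A and single in the product. C4-C3 is drawn triple in partner B and double in the product. N8 bears the formal negative charge and an ethyl group, N7 the formal positive charge and a methyl group, and N5 another methyl group. On the alkyne, C4 carries the fluoromethyl group and C3 carries hydrogen.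

How long are the new contacts at the saddle point? The optimised structure has lengths of 2.21 Å for N5-C4 and 2.08 Å for N8-C3 at the transition state.

How far has the bonding itself come? Here charges are IAO charges and bond orders are Wiberg bond orders in the IAO basis, at B3LYP-D3(BJ)/def2-SVP. The two new bonds appear as N5-C4 with a bond order of 0.32 at the transition state and N8-C3 with a bond order of 0.38. The bonds of the old skeleton stand as N5-N7 with a bond order of 1.30, C4-C3 with a bond order of 2.45 and N8-N7 with a bond order of 1.29. On average the two forming bonds stand at 33% of their change in bond order, and this is an early transition state. The path runs in one stage, with a synchronicity of 0.88 at the transition state.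

Which partner gives electrons? Among the frontier orbitals, the gap from the HOMO of partner A to the LUMO of partner B at B3LYP-D3(BJ)/def2-SVP, 5.7 eV, is smaller than the gap from the HOMO of partner B to the LUMO of partner A at B3LYP-D3(BJ)/def2-SVP, 7.2 eV. On the nitrogen end of partner A, the calculation has -0.35 e on N5 at the reactant end of the path and -0.26 e on N5 at the transition state. On the alkyne carbon of partner B, it has -0.04 e on C4 at the reactant end of the path and -0.07 e on C4 at the transition state.

What does it cost to bend each partner into shape? For the energies, energies are given in free energy (low modes after Grimme, 1 atm) at ωB97M-V/def2-TZVP//B3LYP-D3(BJ)/def2-SVP in the gas phase, unless something else is named, and a barrier is counted from the complex of the two partners. For the bending itself, the electronic distortion energy of partner B at B3LYP-D3(BJ)/def2-SVP in the gas phase, 10.9 kcal/mol, is smaller than that of partner A, 17.8 kcal/mol. Against this cost stands an electronic interaction energy of -17.0 kcal/mol between the two distorted partners at the transition state at B3LYP-D3(BJ)/def2-SVP in the gas phase.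

How high is the climb from the complex? The computed answer is a barrier of 21.7 kcal/mol in free energy (low modes after Grimme, 1 atm) above the complex of the two partners at ωB97M-V/def2-TZVP//B3LYP-D3(BJ)/def2-SVP in the gas phase.

And where does the step end? The ring closes with a reaction energy of -40.1 kcal/mol in free energy (low modes after Grimme, 1 atm) between the minima at the two ends of the path at ωB97M-V/def2-TZVP//B3LYP-D3(BJ)/def2-SVP in the gas phase.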